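The first thought on seeing `C[B:9](C)[C:3](C)(C)[C:7](c1ccco1)=[O:4]>>C[B:9](C)[O:4][C:7](c1ccco1)=[C:3](C)C` goes to the boron atom on the carbon next to the carbonyl group. The step drawn here, read from left to right, is a 1,3-shift of boron from carbon to oxygen in an alpha-boryl ketone. B9 carries two methyl groups and is bound to C3. C3 carries two more methyl groups and is joined to the carbonyl carbon C7, and C7 bears a furan ring. B9-O4 forms and B9-C3 breaks. C3-C7 rises to a double bond, and C7-O4 drops to a single bond.

The forecaster pictured one four-center migration with boron bridging C3 and O4. The forecaster reasoned that the new boron-oxygen bond should be far stronger than the old boron-carbon bond. The empty p orbital on boron should meet the oxygen lone pair from the start. The step should therefore run clearly downhill. The forecaster reasoned as well that the furan ring on C7 should conjugate with the new carbon-carbon double bond, and that it should stabilise the transition state and the product. The forecaster concluded that the barrier should reflect a strongly exothermic, orbitally allowed shift. Because the step should release energy, the transition state was expected to be early. The boron-carbon bond should then be only moderately stretched, and the boron-oxygen bond should still be clearly longer than its final value. The forecaster guessed a length for each of these two bonds.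

How much energy does the step give off, and how high is the climb? What follows is electronic energy with zero-point energy at ωB97M-V/def2-TZVP on geometries from B3LYP-D3(BJ)/def2-SVP in the gas phase, with each barrier counted from the minimum at the reactant end of the path, wherever nothing else is named. The calculation assigns the step a -22.3 kcal/mol reaction energy in electronic energy with zero-point energy between the minima at the two ends of the path at ωB97M-V/def2-TZVP//B3LYP-D3(BJ)/def2-SVP in the gas phase. For the climb, with the saddle point and the minima on both sides kept as optimised at B3LYP-D3(BJ)/def2-SVP, the barrier in electronic energy with zero-point energy above the minimum at the reactant end of the path in the gas phase comes to 7.4 kcal/mol at B3LYP-D3(BJ)/def2-SVP, 5.7 kcal/mol at M06-2X/6-311+G(d,p), 7.5 kcal/mol at ωB97X-D/def2-SVP, 7.7 kcal/mol at ωB97X-D/def2-TZVP and 6.5 kcal/mol at ωB97M-V/def2-TZVP. The blind forecast of 11.0 kcal/mol for the barrier in electronic energy with zero-point energy above the minimum at the reactant end of the path at ωB97M-V/def2-TZVP//B3LYP-D3(BJ)/def2-SVP in the gas phase proved 4.5 kcal/mol too high.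

The geometry of the saddle point comes next, beginning with the bond that boron leaves. The optimised structures have B9-C3 measuring 1.63 Å at the reactant end of the path and then B9-C3 measuring 1.92 Å at the transition state. For this bond, the forecast of 1.95 Å for B9-C3 proved 0.03 Å too long, which counts as a hit. The bond to oxygen is the other distance in question. The saddle point has B9-O4 measuring 1.56 Å. The forecast of 1.75 Å for B9-O4 proved 0.19 Å too long. Next comes B9-O4 measuring 1.37 Å at the product end of the path.

The electronic picture of the saddle point is the last question. By bond order is meant the Wiberg bond order in the IAO basis, by charge the IAO charge, at B3LYP-D3(BJ)/def2-SVP. Boron is held by a B9-O4 bond order of 0.72 at the transition state and a B9-C3 bond order of 0.51. Around C7 the same saddle point has a C3-C7 bond order of 1.24 and a C7-O4 bond order of 1.25. Three pairs of charges stand beside these bond orders. The pair for boron is a charge of 0.33 e on B9 at the reactant end of the path and a charge of 0.31 e on B9 at the transition state. The pair for the carbonyl oxygen is a charge of -0.40 e on O4 at the reactant end of the path and a charge of -0.39 e on O4 at the transition state. The pair for the carbon that boron leaves is a charge of -0.13 e on C3 at the reactant end of the path and a charge of -0.08 e on C3 at the transition state. Measured against the two ends of the path, B9-O4 stands at 55% of its change in bond order, and B9-C3 stands at 44% of its change in bond order. On average the two forming and breaking bonds stand at 49% of their change in bond order. The blind forecast that the transition state would be early does not hold: the transition state is central.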